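The bonds to be made and broken can be read from the labels of `C/[CH:5]=[CH:3]/N.C[CH2:4][CH:7]=O>>C[C@H:5]([C@@H:3](N)[CH:7]=O)[CH2:4]C`: C4-C5 and C7-C3 form, and C4-C7 breaks. The steps of its class are taken from two public data sets and computed anew: those in which the same pattern of bonds between the same elements forms, breaks and changes in order.

One molecule, `C/[CH:5]=[CH:3]/N`, is a propene with an amino group on one end of its double bond. In it C3 bears the amino group and one hydrogen, C5 bears a methyl group and one hydrogen, and the amino and methyl groups are drawn trans across C3-C5. The other molecule, `C[CH2:4][CH:7]=O`, is propanal. Its C7 is the aldehyde carbon, bearing the oxygen and one hydrogen, and its C4 is the methylene carbon next to C7, bearing the terminal methyl group and two hydrogens. Neither molecule holds a ring, and neither bears a formal charge as drawn.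

The carbon-carbon bond that is lost, C4-C7, links the aldehyde carbon of propanal to the rest of its chain. Both of its carbons find a new partner in the double bond of the propene: C4 goes to the methyl-bearing C5, and C7 goes to the amino-bearing C3, while C3-C5 drops to a single bond. Each of the four reacting carbons keeps the hydrogens it has as drawn, and the carbon-oxygen double bond stays in place. At the saddle point the reacting atoms C3, C4, C5 and C7 form a ring of four atoms.

The product, `C[CH2:4][C@H:5](C)[C@@H:3](N)[CH:7]=O`, is an open-chain amino aldehyde with two new carbon-carbon bonds. Its C3 now bears the aldehyde group beside the amino group, its C5 now bears an ethyl group, attached through C4, beside the methyl group, and both C3 and C5 are drawn as stereocentres.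

Electronic energies in the gas phase, barriers from the separated molecules; both levels on geometries from B3LYP-D3(BJ)/def2-SVP. Between M06-2X/def2-TZVP and ωB97M-V/def2-TZVP this step's barrier moves by +0.5 kcal/mol: from 70.0 kcal/mol to 70.5 kcal/mol. The 189 steps of its class computed alike show +0.1 kcal/mol in the median for that change, eight of ten between -1.0 kcal/mol and +1.5 kcal/mol: this step lies inside that span. The class's median move, +0.1 kcal/mol, is small: what counts on a next step of this class computed alike is the allowance: the barrier at M06-2X/def2-TZVP with the median added came within 1.4 kcal/mol of the barrier at ωB97M-V/def2-TZVP in eight of ten or more of these steps. On this step itself 70.0 kcal/mol with the median added gives 70.1 kcal/mol, 0.4 kcal/mol from the 70.5 kcal/mol at ωB97M-V/def2-TZVP: within that allowance; without the median added the miss is 0.5 kcal/mol; this step is itself among the 189 steps counted.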